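`[CH2:8]=[S+:3][O-:9].FC(F)(F)c1ccc([C:2]#[CH:7])cc1>>FC(F)(F)c1ccc([C:2]2=[CH:7][O:9][S:3][CH2:8]2)cc1`

`[CH2:8]=[S+:3][O-:9].FC(F)(F)[C:2]#[CH:7]>>FC(F)(F)[C:2]1=[CH:7][O:9][S:3][CH2:8]1`

Read from left to right, both reactions drawn here are of one class: each is a 1,3-dipolar cycloaddition of a sulfine (a thiocarbonyl oxide) to an alkyne.

What stays the same in both reactions is the sulfine, `[CH2:8]=[S+:3][O-:9]`, and the way it joins the alkyne. Its three-atom chain runs from the methylene carbon C8 through the sulfur S3 to the oxygen O9, with a double bond C8-S3, a formal positive charge on S3 and a formal negative charge on O9. Each alkyne is terminal: a triple bond C2-C7 links C7, which carries a hydrogen, to C2, which carries the group that varies. In both reactions two bonds form, C8-C2 and O9-C7, so the two ends of the chain attach to the two alkyne carbons. C8-S3 drops to a single bond, C2-C7 drops to a double bond, and no drawn bond breaks outright.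

The one group that differs sits on C2, an atom that gains a bond. In the 4-(trifluoromethyl)phenyl member, C2 is bonded directly to a benzene ring, and the ring carbon opposite that attachment bears a trifluoromethyl group. In the trifluoromethyl member, C2 bears the trifluoromethyl group itself. The products, `FC(F)(F)c1ccc([C:2]2=[CH:7][O:9][S:3][CH2:8]2)cc1` for the 4-(trifluoromethyl)phenyl member and `FC(F)(F)[C:2]1=[CH:7][O:9][S:3][CH2:8]1` for the trifluoromethyl member, each contain a ring of five atoms, C2, C7, O9, S3 and C8, with the double bond between C2 and C7 and no formal charges.

The numbers compared are barriers at B3LYP-D3(BJ)/def2-SVP in the gas phase; no structure is optimised anew for the other kind of energy: geometries and harmonic frequencies are those of B3LYP-D3(BJ)/def2-SVP; which barrier is the lower is said only for gaps over 1.0 kcal/mol; either member's barrier starts from the separated molecules; to get the zero-point-corrected energy, the harmonic vibrations' zero-point energy is added to the electronic energy. For the 4-(trifluoromethyl)phenyl member the barrier in electronic energy is 13.0 kcal/mol, for the trifluoromethyl member it is 7.9 kcal/mol: the two lie 5.1 kcal/mol apart, and the trifluoromethyl member has the lower barrier. In the zero-point-corrected energy one finds a barrier of 14.1 kcal/mol for the 4-(trifluoromethyl)phenyl member and of 9.2 kcal/mol for the trifluoromethyl member, a gap of 4.9 kcal/mol with the trifluoromethyl member as the lower. Between electronic energy and the zero-point-corrected energy the two barriers move by +1.1 kcal/mol (the 4-(trifluoromethyl)phenyl member) and +1.3 kcal/mol (the trifluoromethyl member); the trifluoromethyl member's barrier less the 4-(trifluoromethyl)phenyl member's makes a gap of -5.1 kcal/mol before the change and of -4.9 kcal/mol after, a move of 0.2 kcal/mol. With 562 pairs of 457 reactions of this class counted, by size, the median move is 1.0 kcal/mol for a barrier and 0.1 kcal/mol for a gap, and eight gaps of ten move by 0.3 kcal/mol or less; of the 276 pairs whose gap is called in electronic energy, the order is kept in the zero-point-corrected energy by 256, turned round by none and too close to call for 20; this pair is among those counted. If a further pair of this class is in question, what the gap is in electronic energy serves as the estimate in the zero-point-corrected energy, and 0.3 kcal/mol is what eight of ten keep within; a barrier by itself moves by 1.0 kcal/mol in the median, at least twice as far as a gap (0.1 kcal/mol); the 0.3 kcal/mol comes from the spread of the gaps' moves and holds nothing of the error of the harmonic treatment. For this pair the gap's move is 0.2 kcal/mol: within the 0.3 kcal/mol of eight in ten; and the order stands: the lower barrier is the trifluoromethyl member's in electronic energy and in the zero-point-corrected energy.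

How often such an estimate holds was counted on some computed cases of the class; for further cases it may hold less often.

The def2-SVP basis is too small for the bonds of oxidised sulfur. The electronic barriers are better taken from ωB97M-V/def2-TZVP, which on the same geometries gives 23.3 kcal/mol for the 4-(trifluoromethyl)phenyl member and 17.8 kcal/mol for the trifluoromethyl member.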